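`[H]/N=[C:8](\N)[N:9](C)[CH2:5][N:4](C)C`

In the reactant, C8 carries three nitrogens: an imine nitrogen with its hydrogen, an amino group and N9. N9 bears a methyl group and is joined through the methylene carbon C5 to N4, which carries two methyl groups. The step as drawn is `[H]/N=[C:8](\N)[N:9](C)[CH2:5][N:4](C)C>>C[N:9]=[CH2:5].[H]/N=[C:8](\N)[N:4](C)C`. Read from left to right, N4 with its two methyl groups ends up on C8, while C5 and N9 leave as a separate molecule with a double bond between them. So N4-C8 forms, N9-C8 and C5-N4 break, and C5-N9 rises to a double bond. The imine nitrogen and the amino group stay on C8 in the drawing. At the saddle point, C8, N9, C5 and N4 form a ring of four atoms.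

Two questions stand open for this saddle point. How far does the barrier differ when the energy is taken at another level on the same structures? And how high is the barrier at each level, with what reaction energy beside it? The discussion is confined to this one saddle point, and it ranks none of the levels.

The level is B3LYP-D3(BJ)/def2-SVP in the gas phase and the energies are given in electronic energy, unless something else is named; a barrier is counted from the minimum at the reactant end of the path. The saddle point and the minima on both sides were optimised at B3LYP-D3(BJ)/def2-SVP, and each other level below is a single point on those structures.

The first single-point level carries the basis set of the geometry's own level. Set against B3LYP-D3(BJ)/def2-SVP, B3LYP/def2-SVP//B3LYP-D3(BJ)/def2-SVP raises the barrier, counted from the minimum at the reactant end of the path, by 2.0 kcal/mol, both in electronic energy in the gas phase. The second has another functional and another basis set. Set against B3LYP-D3(BJ)/def2-SVP, ωB97M-V/def2-TZVP//B3LYP-D3(BJ)/def2-SVP lowers the barrier, counted from the minimum at the reactant end of the path, by 1.2 kcal/mol, both in electronic energy in the gas phase.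

Now the barriers themselves, with the geometry's own level at the head and the others in the order just taken. Keeping the structures of the saddle point and of the minima on both sides as B3LYP-D3(BJ)/def2-SVP gave them, the barrier in electronic energy above the minimum at the reactant end of the path in the gas phase is 59.4 kcal/mol at B3LYP-D3(BJ)/def2-SVP, 61.5 kcal/mol at B3LYP/def2-SVP and 58.3 kcal/mol at ωB97M-V/def2-TZVP.

The second question also concerns the two minima that bound the path, and the order of levels stays as it was. The calculation gives a reaction energy of 10.2 kcal/mol in electronic energy between the minima at the two ends of the path at B3LYP-D3(BJ)/def2-SVP in the gas phase. Beside it stands a reaction energy of 7.7 kcal/mol in electronic energy between the minima at the two ends of the path at B3LYP/def2-SVP//B3LYP-D3(BJ)/def2-SVP in the gas phase. The third level completes the set with a reaction energy of 10.9 kcal/mol in electronic energy between the minima at the two ends of the path at ωB97M-V/def2-TZVP//B3LYP-D3(BJ)/def2-SVP in the gas phase.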